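How high is the barrier of this one step?

The step as drawn: `O=C(C)c1c([c:8]c(C#CC[C@@]2(C)C(C(=C(O)S2)C)=O)cc1)OC[CH:1]=[CH2:4]>>c1(C(C)=O)c2OC[CH:1][CH2:4][c:8]2c(cc1)C#CC[C@]1(C(=O)C(C)=C(O)S1)C`

As drawn, the step is a six-membered ring closure by an aryl radical on an allyl group.

Which bonds change? C4-C8 is the new bond, and C4-C1 drops to a single bond. In the reactant the radical carbon is C8, on the benzene ring. In the product the radical carbon is C1, and the new ring holds C8, C4, C1, a methylene carbon, the ether oxygen and the ring carbon bearing that oxygen.

What sits on the reacting atoms? C4 is a methylene end with two hydrogens and no other group. C1 carries one hydrogen and the methylene carbon joined to the ether oxygen. C8 lies between two ring carbons: one bears that oxygen, the other bears the alkyne chain that runs to the sulfur ring. The acetyl group stands on the ring carbon next to the oxygen-bearing one.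

How long are the two bonds in the calculated structures? The alkene of the allyl group has a C4-C1 length of 1.32 Å at the reactant end. The two bonds in question appear as C4-C8 measuring 2.33 Å at the saddle point and C4-C1 measuring 1.35 Å at the transition state. The closed ring carries C4-C8 of length 1.51 Å at the product end and C4-C1 measuring 1.48 Å at the product end.

How high is the barrier, then? For the energies, gas-phase electronic energy is meant, measured from the reactant-side minimum. The origin of the coordinates and energies is OrbMol v2 (a neural network potential). The calculation gives this closure a 4.7 kcal/mol barrier. One initial conformer stands behind the barrier.

Where does the step come out? The closure comes with a reaction energy that comes to -40.8 kcal/mol between the minima at either end. The potential approximates ωB97M-V in def2-TZVPD.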